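`Cl[C:5]#[N+:6][N-:7]c1ccccc1.Clc1cccc([C:8]#[N:1])c1`

Both reactions start from the same molecule, `Cl[C:5]#[N+:6][N-:7]c1ccccc1`, in which C5 carries the chlorine, N6 stands between C5 and N7, and N7 carries the phenyl ring. Both bring a cyano group to it, with C8 bound to N1. In both, two bonds form, C5-N1 and N7-C8, and the reacting atoms make a ring of five atoms at the transition state.

What differs? Only the group on C8. In `Cl[C:5]#[N+:6][N-:7]c1ccccc1.Clc1cccc([C:8]#[N:1])c1>>Clc1cccc(-[c:8]2[n:7](-c3ccccc3)[n:6][c:5](Cl)[n:1]2)c1` that group is 3-chlorophenyl, and in the other member the partner is `CCC[C:8]#[N:1]`, with propyl in its place. C8 takes one of the new bonds. The change therefore stands directly on a reacting atom.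

Three questions are open. Does the group on C8 reach the barrier? Does it alter how the two new bonds share the work at the transition state? Does it reach the end of the step?

How high is the barrier in each member? Here the level is ωB97M-V/def2-TZVP//B3LYP-D3(BJ)/def2-SVP in the gas phase, energies are told in electronic energy and a barrier is measured from the separated molecules, save where something else is named. In the calculation, from the propyl member to the 3-chlorophenyl member the barrier in electronic energy above the separated molecules at ωB97M-V/def2-TZVP//B3LYP-D3(BJ)/def2-SVP in the gas phase goes down by 1.2 kcal/mol, from 6.9 kcal/mol to 5.7 kcal/mol.

Now the two transition states. By bond order is meant the Wiberg bond order in the IAO basis, at B3LYP-D3(BJ)/def2-SVP. On the path itself, the transition state is early in both members.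

The group sits on C8. The bond to ask about is N7-C8, the new bond at that atom. Then comes C5-N1, which joins the cyano nitrogen to the carbon bearing the chlorine. How far has each come in the two members, and how evenly do they change? Across this pair, the two members are about the same in the mean share of their change in bond order that the two forming bonds have made, the share of its change in bond order that C5-N1 has made, the share of its change in bond order that N7-C8 has made and the synchronicity, all at the transition state.

Where does each step end? Both members close a ring of C5, N6, N7, C8 and N1, with the chlorine on C5 and the phenyl ring on N7. The 3-chlorophenyl member ends in `Clc1cccc(-c2nc(Cl)nn2-c2ccccc2)c1`, the propyl member in `CCCc1nc(Cl)nn1-c1ccccc1`. For this end of the path, the calculation has it that the reaction energy in electronic energy between the separate, relaxed molecules of the two sides at ωB97M-V/def2-TZVP//B3LYP-D3(BJ)/def2-SVP in the gas phase for the propyl member, -87.0 kcal/mol, is higher than that for the 3-chlorophenyl member, -88.8 kcal/mol.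

And with the energies taken at the level used for the geometries? Computed there, the barrier in electronic energy above the separated molecules at B3LYP-D3(BJ)/def2-SVP in the gas phase for the propyl member, 3.4 kcal/mol, is higher than that for the 3-chlorophenyl member, 0.7 kcal/mol.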